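Start with what the drawing gives you, the groups on and next to the reacting atoms, and keep this reaction in front of you: `O=c1o[c:8](-c2ccccc2)[cH:1][cH:3][cH:5]1.CS[C:7]#[CH:2]>>CS[C:7]1=[CH:2][C@@:8]2(c3ccccc3)OC(=O)[C@@H:5]1[CH:3]=[CH:1]2`. As drawn, from left to right, this step is a Diels-Alder reaction of a 2-pyrone with an alkyne.

What sits on the ring partner, `O=c1[cH:5][cH:3][cH:1][c:8](-c2ccccc2)o1`? At C8 you find a phenyl group, and the ring oxygen is bonded to that same carbon. At the other end of the reacting stretch, C5 carries a hydrogen and stands next to the carbonyl carbon of the ring ester. Each end of the stretch has the ester unit beside it, then: C8 through the ring oxygen, C5 through the carbonyl carbon. Between those two ends lie C1 and C3, each with one hydrogen.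

And the other partner, `[CH:2]#[C:7]SC`? C7 bears a methylthio group, attached through sulfur. C2 bears a hydrogen, at the open end of the alkyne.

Which atoms meet? Read the labels across the arrow: C5 is joined to C7 in the product, and C8 is joined to C2. The carbon with the methylthio group goes to the ring carbon beside the carbonyl, and the hydrogen-bearing alkyne carbon goes to the ring carbon with the phenyl group. Two bonds form, C5-C7 and C8-C2, and no bond breaks as drawn.

What happens to the rest of the bonds? Write the pyrone ring with its double bonds at C1-C8 and C5-C3. C1-C8 drops to a single bond. C5-C3 drops to a single bond as well. C3-C1 rises to a double bond. In the alkyne partner, C7-C2 drops to a double bond.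

What do you hold at the end of the arrow? It is `CS[C:7]1=[CH:2][C@:8]2(c3ccccc3)[CH:1]=[CH:3][C@H:5]1C(=O)O2`. The product has a six-membered carbon ring, bridged across by the ester unit of carbonyl carbon and ring oxygen. C5 and C8 are the bridgehead atoms: C5 holds its hydrogen and the carbonyl carbon, C8 its phenyl group and the ring oxygen. C7 keeps the methylthio group on the new double bond, and C2 keeps its hydrogen at the other end of that bond.

Counted from the complex of the two partners, the energies are electronic, at B3LYP-D3(BJ)/def2-SVP in the gas phase; how far a bond has come is measured by the share made of its change in Wiberg bond order from end to end of the path. The barrier comes to 28.1 kcal/mol, the reaction energy to -23.6 kcal/mol. The saddle point has C5-C7 at 2.30 Å (bond order 0.30) and C8-C2 at 2.14 Å (bond order 0.38). The 157 steps of its class, computed alike, have a median of 33% for how far the two forming bonds have come at the saddle point, and eight of ten lie between 31% and 35%; here it is 35% on the mean: this step lies at the upper edge of that span, within a point of its end. Cut in two at their median reaction energy, -31.9 kcal/mol, these steps part so: the more downhill half has its saddle points at a median of 32%, the other half at 34%: in this class the bonds have come less far at the saddle points of the more downhill steps; this step is of the less downhill half. Three classes, computed alike and ordered by their median reaction energies, each with that median and, behind it, the median of how far the bonds have come at its saddle points: a 1,3-dipolar cycloaddition of a nitrile ylide to a nitrile, 32 steps: -57.0 kcal/mol, 23%; this step's class, 157 steps: -31.9 kcal/mol, 33%; a [2+2] cycloreversion of a 4-alkylidene beta-lactone to two ketenes, 53 steps: +24.5 kcal/mol, 57%. In this step's class the bonds have come within 2 points of the class's median in eight of ten or more of the steps: so much to allow for on a next step of the class; less far the more downhill that next step is.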